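The frontier orbital energies of the two molecules open the analysis: partner A is `FC(F)(F)[C:8]#[N+:2][S-:9]`, which bears N2, C8 and S9, and partner B is `[O:3]=[C:6]1CCCC1`, which bears O3 and C6. As a convention, what follows is electronic energy at ωB97M-V/def2-TZVP on geometries from B3LYP-D3(BJ)/def2-SVP in the gas phase wherever nothing else is named, with each barrier counted from the complex of the two partners. For the first molecule the calculation shows the HOMO of partner A at -6.9 eV at B3LYP-D3(BJ)/def2-SVP and the LUMO of partner A at -1.7 eV at B3LYP-D3(BJ)/def2-SVP. For the second it shows the HOMO of partner B at -6.6 eV at B3LYP-D3(BJ)/def2-SVP and the LUMO of partner B at -0.6 eV at B3LYP-D3(BJ)/def2-SVP. Which occupied orbital lies closer to which empty one? The gap from the HOMO of partner A to the LUMO of partner B at B3LYP-D3(BJ)/def2-SVP, 6.4 eV, is larger than the gap from the HOMO of partner B to the LUMO of partner A at B3LYP-D3(BJ)/def2-SVP, 4.9 eV.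

The step as drawn is `FC(F)(F)[C:8]#[N+:2][S-:9].C1CC[C:6](=[O:3])C1>>FC(F)(F)[C:8]1=[N:2][S:9][O:3][C:6]12CCCC2`. The step drawn here, read from left to right, is a 1,3-dipolar cycloaddition of a nitrile sulfide to a carbonyl group. This way round is computed here as a rival to the other one; whether partners of these two kinds take it in an experiment is not said here.

In partner A, C8 carries the trifluoromethyl group and is triply bonded to N2, which in turn bears S9. The drawing places a formal positive charge on N2 and a formal negative charge on S9. In partner B, C6 is the carbonyl carbon of a five-membered carbocycle, doubly bonded to O3 and flanked by two methylene groups of the ring. Two bonds form: C8-C6 and S9-O3. As drawn, C8-N2 goes from triple to double, and C6-O3 drops to a single bond. The product has two five-membered rings that share one atom. Three questions stay open. How far have the two new bonds come at the transition state? Which partner gives up charge on the way there? What does it cost to bend each partner into shape?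

For the bonding terms used next, by bond order is meant the Wiberg bond order in the IAO basis, by charge the IAO charge, at B3LYP-D3(BJ)/def2-SVP. The optimised saddle point has lengths of 2.04 Å for C8-C6 and 2.40 Å for S9-O3 at the transition state. The product has C8-C6 at 1.53 Å at the product end of the path and S9-O3 at 1.71 Å. In the saddle-point structure the new bonds carry a C8-C6 bond order of 0.41 at the transition state and an S9-O3 bond order of 0.28. The two multiple bonds carry a C8-N2 bond order of 2.00 and a C6-O3 bond order of 1.52. Across the new bonds, the two forming bonds have made 38% of their change in bond order on average, and this is an early transition state. Along the path the bonds change in one stage.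

The direction of charge flow comes from the partners as wholes: partner A has given up 0.15 e of charge at the transition state, and partner B has taken up 0.15 e of charge at the transition state. Sulfur carries a clear share of this flow, with the path starting from S9 with a charge of 0.00 e at the reactant end of the path and arriving at S9 with a charge of 0.32 e at the transition state.

The cost of shaping the partners is the next matter. The electronic distortion energy of partner B at B3LYP-D3(BJ)/def2-SVP in the gas phase, 14.8 kcal/mol, is smaller than that of partner A, 21.4 kcal/mol. Set against this cost is an electronic interaction energy of -21.5 kcal/mol between the two distorted partners at the transition state at B3LYP-D3(BJ)/def2-SVP in the gas phase.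

How high is the climb? The calculation gives a barrier of 23.0 kcal/mol in electronic energy above the complex of the two partners at ωB97M-V/def2-TZVP//B3LYP-D3(BJ)/def2-SVP in the gas phase. Where does the step end? The path closes with a reaction energy in electronic energy between the minima at the two ends of the path at ωB97M-V/def2-TZVP//B3LYP-D3(BJ)/def2-SVP in the gas phase that comes to -28.6 kcal/mol.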